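Take the bonds that have to be made and broken, and read them off the drawing: `C[N+:10](=[CH2:2])[CH-:8]/[CH:7]=[C:6](/C(F)F)[CH3:4]>>C[N:10]([CH3:2])/[CH:8]=[CH:7]\[C:6](C(F)F)=[CH2:4]`. H4-C2 forms and H4-C4 breaks. The step drawn here, read from left to right, is a [1,6] shift of hydrogen from a methyl group, cis to the dipole on the far carbon of the vinyl group, to the methylene end of a vinyl azomethine ylide, giving an N-methyl-1-aminodiene. Where does H4 travel? It starts on C4, the methyl carbon attached to C6, and it ends on C2, the methylene end attached to N10. What happens to the chain between those two carbons? C4-C6 rises to a double bond, C7-C8 rises to a double bond, C6-C7 drops to a single bond and N10-C2 drops to a single bond. Now check the formal charges: the reactant as drawn has a positive charge on N10 and a negative charge on C8, and the product as drawn carries neither.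

The saddle point and the minima on both sides of it were optimised at B3LYP-D3(BJ)/def2-SVP in the gas phase. Every other level you meet here is a single point on those geometries. So put the open questions to yourself. How high is the barrier for moving H4? How far does that number differ from level to level? What does the reaction energy come to at each level? You need one convention for all of this: energies are given in electronic energy at B3LYP-D3(BJ)/def2-SVP in the gas phase and a barrier is counted from the reactant at its lowest located minimum, unless something else is named.

Let us take the shifts before the barriers. Begin with the level that keeps the basis set of the geometry: going from B3LYP-D3(BJ)/def2-SVP to PBE0-D3(BJ)/def2-SVP//B3LYP-D3(BJ)/def2-SVP, in electronic energy in the gas phase, lowers the barrier, counted from the reactant at its lowest located minimum, by 1.9 kcal/mol. Now change functional and basis set in one move: going from B3LYP-D3(BJ)/def2-SVP to ωB97M-V/def2-TZVP//B3LYP-D3(BJ)/def2-SVP, in electronic energy in the gas phase, raises the barrier, counted from the reactant at its lowest located minimum, by 1.4 kcal/mol. The remaining two levels share one functional and differ in basis set. Take the first of them: going from B3LYP-D3(BJ)/def2-SVP to ωB97X-D/6-311+G(d,p)//B3LYP-D3(BJ)/def2-SVP, in electronic energy in the gas phase, moves the barrier, counted from the reactant at its lowest located minimum, by 0.1 kcal/mol: the two values count as about the same. Then comes the second: going from B3LYP-D3(BJ)/def2-SVP to ωB97X-D/def2-TZVP//B3LYP-D3(BJ)/def2-SVP, in electronic energy in the gas phase, raises the barrier, counted from the reactant at its lowest located minimum, by 1.2 kcal/mol.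

And the barriers themselves, in the same order? With the saddle point and the minima on both sides kept as optimised at B3LYP-D3(BJ)/def2-SVP, the barrier in electronic energy above the reactant at its lowest located minimum in the gas phase comes to 7.0 kcal/mol at B3LYP-D3(BJ)/def2-SVP, 5.1 kcal/mol at PBE0-D3(BJ)/def2-SVP, 8.4 kcal/mol at ωB97M-V/def2-TZVP, 7.1 kcal/mol at ωB97X-D/6-311+G(d,p) and 8.2 kcal/mol at ωB97X-D/def2-TZVP.

Now the reaction energies, in that order again. Where does the step end, counted from the reactant? The calculation arrives at a reaction energy of -17.4 kcal/mol in electronic energy between the reactant and the product, each at its lowest located minimum at B3LYP-D3(BJ)/def2-SVP in the gas phase. Next you have a reaction energy of -18.0 kcal/mol in electronic energy between the reactant and the product, each at its lowest located minimum at PBE0-D3(BJ)/def2-SVP//B3LYP-D3(BJ)/def2-SVP in the gas phase. Then comes a reaction energy of -21.9 kcal/mol in electronic energy between the reactant and the product, each at its lowest located minimum at ωB97M-V/def2-TZVP//B3LYP-D3(BJ)/def2-SVP in the gas phase. The pair that shares a functional remains, and you read a reaction energy of -21.0 kcal/mol in electronic energy between the reactant and the product, each at its lowest located minimum at ωB97X-D/6-311+G(d,p)//B3LYP-D3(BJ)/def2-SVP in the gas phase. The series closes with a reaction energy of -20.2 kcal/mol in electronic energy between the reactant and the product, each at its lowest located minimum at ωB97X-D/def2-TZVP//B3LYP-D3(BJ)/def2-SVP in the gas phase.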